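`N#CC[N:1]=[N+:2]=[N-:7].CCO[C:6](C)=[CH2:9]>>CCO[C@@:6]1(C)[N:1](CC#N)[N:2]=[N:7][CH2:9]1`

`N#CC[N:1]=[N+:2]=[N-:7].C[C:6](C)=[CH2:9]>>C[C:6]1(C)[N:1](CC#N)[N:2]=[N:7][CH2:9]1`

Each of the two reactions drawn here, read from left to right, is a 1,3-dipolar cycloaddition of an azide to an alkene.

One group is changed between the two drawings: the ethoxy member has an ethoxy group on C6, joined through its oxygen, where the methyl member has a methyl group. The azide is the same in both: cyanomethyl azide, a chain of three nitrogens, N1, N2 and N7, with a formal plus charge on N2 and a formal minus charge on N7. N1 bears a methylene, and that methylene bears the cyano group. The other molecule in each member is an alkene with the double bond C6-C9. C9 is a bare methylene end. C6 carries a methyl group in both members, beside the changed group. Two bonds form in each member: N1-C6 and N7-C9. No bond breaks as drawn. N1-N2 drops to a single bond, and C6-C9 drops to a single bond. The changed group sits directly on C6, an atom that gains a new bond. Each product is a five-membered triazoline ring of N1, N2, N7, C9 and C6, with a double bond between N2 and N7 and the cyanomethyl group on N1. C6 of the ethoxy member's product is a stereocentre, drawn with one configuration.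

Both media are asked on one set of geometries, optimised in the gas phase; electronic energy and the level B3LYP-D3(BJ)/def2-SVP hold for every barrier here; for either member a barrier is the height above the separated molecules; two barriers that lie 1.0 kcal/mol or less apart count as too close to call.

For the ethoxy member the barrier in the gas phase is 9.5 kcal/mol, for the methyl member it is 12.2 kcal/mol; the ethoxy member's is the lower by 2.7 kcal/mol.

In a conductor-like polarizable continuum model of toluene the calculation gives 10.6 kcal/mol for the ethoxy member and 12.9 kcal/mol for the methyl member; between the two lies a gap of 2.3 kcal/mol, the ethoxy member being the lower.

From the gas phase to the conductor-like model of toluene the ethoxy member's barrier moves by +1.1 kcal/mol and the methyl member's by +0.7 kcal/mol; the gap between the two, counted as the methyl member's barrier less the ethoxy member's, changes from +2.7 kcal/mol to +2.3 kcal/mol, by 0.4 kcal/mol.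

For the 490 pairs counted in this class, which 505 reactions make up, barriers move by 0.8 kcal/mol in the median, gaps by 0.3 kcal/mol, each taken without its sign; in eight of ten pairs the gap moves by 0.6 kcal/mol at most; 278 of the pairs have a gap that is called in the gas phase: in the conductor-like model of toluene the order is kept in 253 of these, turned round in none and too close to call in 25; the count holds this pair too.

When a further pair of the class is taken up, the estimate of the gap in the conductor-like model of toluene is the gap in the gas phase, to within 0.6 kcal/mol in eight cases of ten; against a gap's 0.3 kcal/mol, a barrier's own median move is 0.8 kcal/mol: twice as much or more; none of these numbers says how accurate the continuum model is.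

Worked on this pair: a move of 0.4 kcal/mol, within the 0.6 kcal/mol that eight of ten keep; the order of the two holds, with the ethoxy member the lower in the gas phase as in the conductor-like model of toluene.

How often such an estimate holds was counted on some computed cases of the class; for further cases it may hold less often.

B3LYP-D3(BJ)/def2-SVP puts the gas-phase barriers too low: on the same geometries ωB97M-V/def2-TZVP gives 17.3 kcal/mol for the ethoxy member and 18.9 kcal/mol for the methyl member.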